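`C[CH:9](O)[CH2:1][NH:2]/[CH:3]=[CH:6]\N`

C9-C6 forms and C9-C1 breaks in this step: `C[CH:9](O)[CH2:1][NH:2]/[CH:3]=[CH:6]\N>>C[C@H:9](O)[C@H:6](N)/[CH:3]=[NH+:2]\[CH2-:1]`. The steps of one class all share one pattern of changing bonds between the same elements; in this step a carbon-carbon bond forms, a carbon-carbon bond breaks, a carbon-nitrogen single bond becomes a double bond and a carbon-carbon double bond becomes a single bond; the members are steps that start from one molecule, taken from a public data set and computed anew. Membership goes by the changing bonds and by which of them share an atom, not by what else the molecule bears; the largest member has 9 non-hydrogen atoms. The starting material is a neutral open chain. C9 carries a methyl group, a hydroxyl group and one hydrogen, and it is bonded to the methylene carbon C1. C1 is bonded to N2, a secondary amine nitrogen with one hydrogen, and N2 is bonded to C3 of a carbon-carbon double bond. The other end of that double bond, C6, carries a free amino group, and C3 and C6 each bear one hydrogen. The change hands the carbon with the methyl and hydroxyl groups from one end of the chain to the other. At the saddle point the reacting atoms C9, C1, N2, C3 and C6 form a ring of five atoms. C3-C6 drops to a single bond and N2-C3 rises to a double bond. In the product C6 is a saturated carbon bearing the amino group, one hydrogen, C3 and C9; N2 carries a positive charge; and C1, with N2 as its one remaining heavy neighbour, is a methylene end with a negative charge. The product is drawn with a fixed configuration at C9 and C6. Counted from the minimum at the reactant end of the path: electronic energies, gas phase, geometries from B3LYP-D3(BJ)/def2-SVP throughout. At B3LYP/def2-SVP this step's barrier is 76.8 kcal/mol, at B3LYP-D3(BJ)/def2-SVP 74.6 kcal/mol: a move by -2.2 kcal/mol. Over 38 steps of the class, computed alike, that change has a median of -1.1 kcal/mol; its middle eight tenths run from -2.3 kcal/mol to +0.2 kcal/mol: this step lies inside that span. Here the allowance outweighs the class's median move, -1.1 kcal/mol; for a next step computed alike expect the barrier at B3LYP-D3(BJ)/def2-SVP within 1.3 kcal/mol of its barrier at B3LYP/def2-SVP plus the class's median: eight of ten or more of the counted steps lay inside. This step's own barriers, 76.8 kcal/mol at B3LYP/def2-SVP and 74.6 kcal/mol at B3LYP-D3(BJ)/def2-SVP, differ by 2.2 kcal/mol; with the median added the sum reads 75.7 kcal/mol and misses by 1.1 kcal/mol: within the allowance. The 38 steps counted include this step. B3LYP-D3(BJ)/def2-SVP puts this step's barrier too low: on the same geometries ωB97M-V/def2-TZVP gives 84.2 kcal/mol.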